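`[NH:7]=[CH2:1].C=[C:2](C)[CH:3](NC)[NH2:5]`

Question: in the step drawn here, which bonds change between which named atoms, and how far, and which way, is its barrier corrected between two kinds of energy, with what margin for a further step of its class? C3 of the diamine carries a hydrogen, an amino group with N5 as its nitrogen, and a methylamino group, and it is joined to C2, an alkene carbon that also bears a methyl group and a terminal methylene. The partner is methanimine, whose methylene carbon C1 is doubly bonded to N7, and N7 bears one hydrogen. The reaction as drawn is `[NH:7]=[CH2:1].C=[C:2](C)[CH:3](NC)[NH2:5]>>[H]/[N:5]=[CH:3]/NC.C=[C:2](C)[CH2:1][NH2:7]`. In this step a carbon-carbon bond forms, a hydrogen-nitrogen bond forms, a carbon-carbon bond breaks, a hydrogen-nitrogen bond breaks, a carbon-nitrogen single bond becomes a double bond and a carbon-nitrogen double bond becomes a single bond; the steps of its class, steps that start from two molecules, taken from a public data set and computed anew, all share this pattern of bonds between the same elements. The sorting looks at the changing bonds and at which of them share an atom, at nothing beyond in the molecules; the members hold up to 10 non-hydrogen atoms. The new carbon-carbon bond is C1-C2, and C2-C3 breaks, so C2 exchanges C3 for C1 as its partner. H5 stands on N5 in the diamine: N5-H5 breaks and N7-H5 forms. C3-N5 rises to a double bond and C1-N7 drops to a single bond. At the saddle point the reacting atoms C1, C2, C3, N5, H5 and N7 form a ring of six atoms. One product is an amidine: C3 bears a hydrogen, the methylamino group and a double bond to N5, which keeps one hydrogen. The other is a primary amine, in which C1 is a methylene between C2 and N7, and N7 bears two hydrogens. Both barriers count from the separated molecules, at B3LYP-D3(BJ)/def2-SVP, with geometries and harmonic frequencies of that level, as ideal gases at 298.15 K and 1 atm each; in this class two molecules meet at the saddle point. The Gibbs free energy of activation is the electronic barrier plus the changes in zero-point energy and thermal enthalpy, plus the entropy term, which is minus the temperature times the change in entropy. This step's barrier is 48.0 kcal/mol in electronic energy and 58.5 kcal/mol in free energy: a correction of +10.5 kcal/mol. At the saddle point the two partners travel and tumble as one body; the free motion that is lost shows in the entropy term, +11.7 kcal/mol by itself. 91 steps counted for the class: a median correction of +10.5 kcal/mol, four in five between +8.4 kcal/mol and +11.7 kcal/mol; this step's correction lies inside that range. The rule to carry over: electronic barrier plus 10.5 kcal/mol gives the barrier in free energy, within 2.1 kcal/mol for at least four in five counted steps. On this step the rule predicts 58.5 kcal/mol, the calculation finds 58.5 kcal/mol, 0.0 kcal/mol away, inside the margin. This step's electronic barrier is better taken from ωB97M-V/def2-TZVP, which on the same geometries gives 62.1 kcal/mol.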